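Start with what the drawing alone can tell: the azide `COC(=O)[N:2]=[N+:9]=[N-:6]` and the alkyne `CO[C:3]#[C:1]C`. In the azide, N2 carries the methoxycarbonyl group, N9 stands in the middle of the chain and N6 is the bare terminal nitrogen. In the alkyne, C3 carries the methoxy group through its oxygen and C1 carries a methyl group. Each molecule thus has two different ends, and that is all the drawing says about them.

How can the two molecules meet? There are two ways, and the starting structures are the same for both. One way is `COC(=O)[N:2]=[N+:9]=[N-:6].CO[C:3]#[C:1]C>>COC(=O)[n:2]1[n:9][n:6][c:3](OC)[c:1]1C`: N2-C1 and N6-C3 form, and the product `COC(=O)n1nnc(OC)c1C` has the methoxy-bearing carbon at the terminal nitrogen. The other way is `COC(=O)[N:2]=[N+:9]=[N-:6].CO[C:3]#[C:1]C>>COC(=O)[n:2]1[n:9][n:6][c:1](C)[c:3]1OC`: N2-C3 and N6-C1 form, and the product `COC(=O)n1nnc(C)c1OC` has the methoxy-bearing carbon at the substituted nitrogen. Either product is a five-membered ring of three nitrogens and two carbons. As drawn, two new bonds form on each path and only the pairing differs.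

What has to be known to tell the two apart? Two barriers counted from the same zero, and the shape of each transition state. Before any number was known, the forecaster reasoned that the methoxy oxygen would push lone-pair density into the triple bond. That push should leave C1 as the nucleophilic end and C3 as the electrophilic end. The forecaster argued that the methoxycarbonyl group would draw density from the nitrogen chain and make N6 the most electrophilic site. The filled orbital of the alkyne should then meet the empty orbital of the azide best with N6 on C1 and N2 on C3. The forecaster thought that the opposite pairing would be mismatched and would raise the barrier. The forecaster expected that the methoxy-bearing carbon at substituted nitrogen path would have the lower barrier. It guessed a size for the gap between the two barriers as well.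

Here the level is ωB97M-V/def2-TZVP//B3LYP-D3(BJ)/def2-SVP in the gas phase, energies are told in electronic energy and a barrier is measured from the separated molecules, save where something else is named. The blind forecast that the methoxy-bearing carbon at substituted nitrogen path would have the lower barrier holds: the barrier in electronic energy above the separated molecules at ωB97M-V/def2-TZVP//B3LYP-D3(BJ)/def2-SVP in the gas phase on the methoxy-bearing carbon at substituted nitrogen path, 17.3 kcal/mol, is lower than that on the methoxy-bearing carbon at terminal nitrogen path, 23.9 kcal/mol. As for the size of the gap, the blind forecast of 3.5 kcal/mol for the gap by which the methoxy-bearing carbon at substituted nitrogen path would lie below the other, both barriers taken in electronic energy above the separated molecules at ωB97M-V/def2-TZVP//B3LYP-D3(BJ)/def2-SVP in the gas phase, came out 3.1 kcal/mol too small.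

A barrier is one number, and it leaves open how the atoms stand at the top. What are the distances between the reacting atoms there? In the optimised structure that joins N2 to C1 and N6 to C3, N6-C3 at the transition state of the methoxy-bearing carbon at terminal nitrogen path, 2.17 Å, is shorter than N2-C1, 2.30 Å. In the optimised structure that joins N2 to C3 and N6 to C1, N6-C1 at the transition state of the methoxy-bearing carbon at substituted nitrogen path, 2.03 Å, is shorter than N2-C3, 2.51 Å.

With both geometries in view, the two barriers can be set against each other once more. The methoxy-bearing carbon at substituted nitrogen path is favoured over the methoxy-bearing carbon at terminal nitrogen path, of the paths computed. In numbers, the barrier in electronic energy above the separated molecules at ωB97M-V/def2-TZVP//B3LYP-D3(BJ)/def2-SVP in the gas phase of the methoxy-bearing carbon at terminal nitrogen path lies 6.6 kcal/mol above that of the methoxy-bearing carbon at substituted nitrogen path.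

What sets the two transition states apart? A sceptic asks for the state of the forming bonds at each, and that needs a definition. By bond order is meant the Wiberg bond order in the IAO basis, at B3LYP-D3(BJ)/def2-SVP. The mean share of their change in bond order that the two forming bonds have made at the transition state of the methoxy-bearing carbon at substituted nitrogen path, 21%, and that at the transition state of the methoxy-bearing carbon at terminal nitrogen path, 21%, are about the same. And the balance between the two forming bonds? The synchronicity at the transition state of the methoxy-bearing carbon at substituted nitrogen path, 0.62, is smaller than that at the transition state of the methoxy-bearing carbon at terminal nitrogen path, 0.91. As for the position along the path, the transition state is early in both paths.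

Do the two products differ as well? The reaction energy in electronic energy between the separate, relaxed molecules of the two sides at ωB97M-V/def2-TZVP//B3LYP-D3(BJ)/def2-SVP in the gas phase on the methoxy-bearing carbon at substituted nitrogen path, -70.1 kcal/mol, is higher than that on the methoxy-bearing carbon at terminal nitrogen path, -75.4 kcal/mol. How much hangs on the level of the energies? The barrier in electronic energy above the separated molecules at B3LYP-D3(BJ)/def2-SVP in the gas phase on the methoxy-bearing carbon at substituted nitrogen path, 9.3 kcal/mol, is lower than that on the methoxy-bearing carbon at terminal nitrogen path, 16.3 kcal/mol.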